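Start with the groups that sit on or next to the reacting atoms in `C/[N+:3]([O-:7])=[CH:6]/C1CC1.N#C/[CH:1]=[CH:4]\C#N>>C[N:3]1[O:7][C@H:4](C#N)[C@H:1](C#N)[C@@H:6]1C1CC1`. In the left-hand molecule, N3 carries a methyl group and a positive formal charge, and it is bonded to O7, which has a negative formal charge. N3 is also double-bonded to C6, and C6 bears the cyclopropyl ring. In the partner, C1 and C4 are the two carbons of the alkene, and each carries one cyano group. On the right of the arrow, C6 is bonded to C1 and O7 is bonded to C4, so a five-membered ring closes through N3, O7, C4, C1 and C6. The methyl group, the cyclopropyl ring and both cyano groups stay where they were.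

As drawn, from left to right, this step is a 1,3-dipolar cycloaddition of a nitrone to an alkene.

The transition state here has the exo shape. The saddle point and the minima on both sides were optimised at B3LYP-D3(BJ)/def2-SVP, in the gas phase, and every other level below is a single point on those geometries. Two questions are open for anyone planning around this step. How high is the barrier for this pair, and how far does that number differ from level to level?

Unless the sentence names something else, read every energy as electronic energy at B3LYP-D3(BJ)/def2-SVP in the gas phase and every barrier as measured from the separated molecules. At the level of the geometries, the pair faces a 3.1 kcal/mol barrier at B3LYP-D3(BJ)/def2-SVP in the gas phase, in electronic energy, above the separated molecules. Next comes a change of basis set, and that single point gives a 2.7 kcal/mol barrier at B3LYP-D3(BJ)/6-31G(d)//B3LYP-D3(BJ)/def2-SVP in the gas phase, in electronic energy, above the separated molecules. A different functional with a different basis set gives a 5.6 kcal/mol barrier at M06-2X/6-311+G(d,p)//B3LYP-D3(BJ)/def2-SVP in the gas phase, in electronic energy, above the separated molecules. The last single point, with another functional and basis set again, gives a 6.9 kcal/mol barrier at ωB97M-V/def2-TZVP//B3LYP-D3(BJ)/def2-SVP in the gas phase, in electronic energy, above the separated molecules.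

What about the ring product `CN1O[C@H](C#N)[C@H](C#N)[C@@H]1C1CC1`, set against the two starting molecules? For the level of the geometries, the step has a -23.0 kcal/mol reaction energy at B3LYP-D3(BJ)/def2-SVP in the gas phase, in electronic energy, between the separate, relaxed molecules of the two sides. The change of basis set gives a -23.9 kcal/mol reaction energy at B3LYP-D3(BJ)/6-31G(d)//B3LYP-D3(BJ)/def2-SVP in the gas phase, in electronic energy, between the separate, relaxed molecules of the two sides. The next single point gives a -29.2 kcal/mol reaction energy at M06-2X/6-311+G(d,p)//B3LYP-D3(BJ)/def2-SVP in the gas phase, in electronic energy, between the separate, relaxed molecules of the two sides. The last one gives a -28.8 kcal/mol reaction energy at ωB97M-V/def2-TZVP//B3LYP-D3(BJ)/def2-SVP in the gas phase, in electronic energy, between the separate, relaxed molecules of the two sides.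

Back to the barrier, with each single point now placed beside the level of the geometries, in the same order as before. Take the change of basis set to begin with: set against B3LYP-D3(BJ)/def2-SVP, B3LYP-D3(BJ)/6-31G(d)//B3LYP-D3(BJ)/def2-SVP moves the barrier, counted from the separated molecules, by 0.4 kcal/mol: the two values count as about the same; both barriers are in electronic energy in the gas phase. Then comes the second single point: set against B3LYP-D3(BJ)/def2-SVP, M06-2X/6-311+G(d,p)//B3LYP-D3(BJ)/def2-SVP raises the barrier, counted from the separated molecules, by 2.5 kcal/mol; both barriers are in electronic energy in the gas phase. For the third single point, set against B3LYP-D3(BJ)/def2-SVP, ωB97M-V/def2-TZVP//B3LYP-D3(BJ)/def2-SVP raises the barrier, counted from the separated molecules, by 3.8 kcal/mol; both barriers are in electronic energy in the gas phase.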